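`COC[NH2+:7][BH3-:9].C1CC([N:5]=[CH2:3])C1`

How high is the barrier when this amine borane gives two hydrogens to this imine, and what margin do I keep on a further step of the kind?

Let us read the drawing from the groups outward. A methoxymethyl group sits on N7 of the amine borane, a cyclobutyl group sits on N5 of the imine, and the reaction is `COC[NH2+:7][BH3-:9].C1CC([N:5]=[CH2:3])C1>>COC[NH:7][BH2:9].C1CC([NH:5][CH3:3])C1`. As drawn, from left to right, this step is a transfer of two hydrogens from an amine borane to an imine.

On the left, N7 bears H7, a second hydrogen and B9, and it carries the formal positive charge. B9 bears H9 and two further hydrogens, and it carries the formal negative charge. In the imine, N5 is joined by a double bond to C3, a methylene end. The two hydrogens that change partners stand on neighbouring atoms, N7 and B9. H7 goes to the nitrogen of the imine: H7-N7 breaks and H7-N5 forms. H9 goes to the carbon of the imine: B9-H9 breaks and H9-C3 forms. C3-N5 drops to a single bond. On the right, N5 now bears the former H7 and C3 is a methyl group that holds the former H9. In the other product, N7 bears one hydrogen, B9 bears two, and both formal charges are gone.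

The class here is one where two molecules meet at the saddle point; the barriers stand above the separated molecules, and B3LYP-D3(BJ)/def2-SVP supplied energies, geometries and harmonic frequencies, for ideal gases at 298.15 K, 1 atm each. To the electronic barrier are added the changes in zero-point energy and thermal enthalpy and the entropy term, which is minus the temperature times the change in entropy. This step's barrier goes from 4.2 kcal/mol in electronic energy to 15.5 kcal/mol in free energy: by +11.3 kcal/mol. By itself the entropy term is +13.5 kcal/mol: two molecules that moved freely are one unit at the saddle point, and that motion is now vibration. Four in five corrections among 122 counted steps of this class fall between +9.2 kcal/mol and +11.7 kcal/mol; the median is +10.4 kcal/mol; the step told here lies inside that range. With only the electronic barrier of a further step in hand: add 10.4 kcal/mol, keep 1.3 kcal/mol as margin; at least four of five counted steps lay inside. Tried on this step: 4.2 kcal/mol and 10.4 kcal/mol add up to 14.6 kcal/mol; the calculation gives 15.5 kcal/mol: 0.9 kcal/mol off, inside the margin. On the same geometries the more reliable ωB97M-V/def2-TZVP gives this step an electronic barrier of 13.3 kcal/mol.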